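`[H]/N=[C:7](\[N:9]=[C:1]=C)[CH3:8]`

As drawn, the methyl carbon C8 sits on C7, next to an imine nitrogen and to N9, and C1 on the other side of N9 carries a terminal methylene group: `[H]/N=[C:7](\[N:9]=[C:1]=C)[CH3:8]>>C=[C:1]([N:9]=[C:7]=N)[CH3:8]`. On the product side C8 sits on C1, and C7 stands between N9 and the nitrogen with its hydrogen. C8-C7 breaks, C8-C1 forms, C7-N9 rises to a double bond and N9-C1 drops to a single bond. At the transition state the reacting atoms form a ring of four atoms.

Beyond this point the drawing is silent, and whatever comes next is only a forecast to be tested. The forecaster reasoned that a methyl group would have no lone pair or pi system to hold both ends at once. It pictured C8 as an electron-deficient fragment bridging C7 and C1 on long, weak bonds. So the forecaster expected a high barrier. The forecaster argued that C8-C7 would have to lengthen considerably before C8 could reach C1. It concluded that C8-C7 would change ahead of C8-C1. The forecaster expected a single passage with no intermediate, in one stage. It judged that the transition state would be central.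

Now to the calculation. For the numbers, unless something else is named, an energy here is an electronic energy at B3LYP-D3(BJ)/def2-SVP in the gas phase, and a barrier is counted from the minimum at the reactant end of the path. The charges are IAO charges and the bond orders are of Wiberg's kind, in the IAO basis.

Where do C8-C1 and C8-C7 stand? At 5% of the stretch of the path in which the bonds change the electronic energy at B3LYP-D3(BJ)/def2-SVP in the gas phase is 49.1 kcal/mol above the minimum at the reactant end of the path, with C8-C1 at 2.17 Å (bond order 0.06), C8-C7 at 1.62 Å (0.95).

Where does the transition state lie? The transition state lies at 50% of the stretch of the path in which the bonds change.

How high is that saddle point? The calculation gives an 83.5 kcal/mol barrier in electronic energy above the minimum at the reactant end of the path at ωB97M-V/def2-TZVP//B3LYP-D3(BJ)/def2-SVP in the gas phase. The path's own energies give an 85.2 kcal/mol barrier in electronic energy above the minimum at the reactant end of the path at B3LYP-D3(BJ)/def2-SVP in the gas phase. The blind forecast of 43.0 kcal/mol for the barrier in electronic energy above the minimum at the reactant end of the path at B3LYP-D3(BJ)/def2-SVP in the gas phase came out 42.2 kcal/mol too low.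

Does C8-C7 really move ahead of C8-C1? C8-C7 is half changed at 50% of the stretch of the path in which the bonds change, and C8-C1 is half changed at 53% of that stretch. The blind forecast that C8-C7 would change before C8-C1 along the path stays open: the calculation does not settle it.

And how far have the two bonds come at the saddle point? The blind forecast that the transition state would be central holds: the two forming and breaking bonds have made 47% of their change in bond order at the transition state, on average: by that measure (under 40% early, over 60% late) it is central; where it lies on the way, in per cent of the stretch, is another measure.

How many stages are there? The blind forecast that the path would run in one stage holds: the path runs in one stage.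

And where do C8-C1 and C8-C7 stand on the other side of the saddle point? At 75% of the stretch of the path in which the bonds change the electronic energy at B3LYP-D3(BJ)/def2-SVP in the gas phase is 69.8 kcal/mol above the minimum at the reactant end of the path, with C8-C1 at 1.77 Å (bond order 0.81), C8-C7 at 2.02 Å (0.18). Still, at 75% of that stretch the path is not yet at its end: the energy there lies 82.0 kcal/mol above the minimum at the product end of the path. The path as a whole comes with a reaction energy in electronic energy between the minima at the two ends of the path at B3LYP-D3(BJ)/def2-SVP in the gas phase that comes to -12.2 kcal/mol.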